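Question: which way round does the diazo compound `C[C:8](C)=[N+:9]=[N-:1]` add across the alkyne `COC(OC)[C:4]#[CH:3]`, and what barrier does each orientation have?

In the diazo compound, C8 carries two methyl groups and is double-bonded to N9, and N9 is bonded to the terminal N1. In the alkyne, C4 carries the dimethoxymethyl group, C3 carries a hydrogen, and the triple bond joins these two carbons. Two bonds must form, and the ends of the two partners can be paired in two ways. On the path named substituted carbon at nitrogen, `C[C:8](C)=[N+:9]=[N-:1].COC(OC)[C:4]#[CH:3]>>COC(OC)[C:4]1=[CH:3][C:8](C)(C)[N:9]=[N:1]1`, C8-C3 forms and N1-C4 forms. On the path named substituted carbon at carbon, `C[C:8](C)=[N+:9]=[N-:1].COC(OC)[C:4]#[CH:3]>>COC(OC)[C:4]1=[CH:3][N:1]=[N:9][C:8]1(C)C`, C8-C4 forms and N1-C3 forms. Each product holds a ring of five atoms, made of C3, C4, C8, N9 and N1, and in each C8-N9 drops to a single bond and C3-C4 drops to a double bond. The dimethoxymethyl group ends up on a ring carbon bonded to N1 in the one product and on a ring carbon bonded to C8 in the other.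

Which pairing has the lower barrier? The forecaster reasoned that C8 would be the more nucleophilic end of the dipole, with its two methyl groups pushing electron density there. It reasoned that the acetal carbon on C4 would withdraw mildly by induction and would leave C3 with the larger coefficient in the empty orbital. The forecaster thought that C3 would then be the natural partner for C8 and that N1 would close onto C4. It judged that C8 on C4 would bring a quaternary centre next to a branched acetal, whereas C8 on C3 would keep the two groups on opposite sides of the new ring. The forecaster expected that the substituted carbon at nitrogen path would have the lower barrier.

Here the level is ωB97M-V/def2-TZVP//B3LYP-D3(BJ)/def2-SVP in the gas phase, energies are told in electronic energy and a barrier is measured from the separated molecules, save where something else is named. For the barriers themselves: the blind forecast that the substituted carbon at nitrogen path would have the lower barrier does not hold: the barrier in electronic energy above the separated molecules at ωB97M-V/def2-TZVP//B3LYP-D3(BJ)/def2-SVP in the gas phase on the substituted carbon at carbon path, 10.5 kcal/mol, and that on the substituted carbon at nitrogen path, 10.2 kcal/mol, are about the same. Set side by side, the barrier in electronic energy above the separated molecules at ωB97M-V/def2-TZVP//B3LYP-D3(BJ)/def2-SVP in the gas phase of the substituted carbon at nitrogen path and that of the substituted carbon at carbon path lie 0.3 kcal/mol apart, which counts as about the same. The substituted carbon at nitrogen path and the substituted carbon at carbon path lie too close to name a winner.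

What do the two saddle points look like? By bond order is meant the Wiberg bond order in the IAO basis, by charge the IAO charge, at B3LYP-D3(BJ)/def2-SVP. As for the place on the path, the transition state is early in both paths. The two paths are about the same in the mean share of their change in bond order that the two forming bonds have made, the charge on C8 and the charge on N1, all at the transition state.

The paths part on the balance between the two new bonds: the synchronicity at the transition state of the substituted carbon at carbon path, 0.94, is larger than that at the transition state of the substituted carbon at nitrogen path, 0.83. C8-C4 and N1-C3 are about equally far along at the transition state of the substituted carbon at carbon path. The alkyne carbons of that saddle point carry -0.11 e on C4 at the transition state of the substituted carbon at carbon path and -0.22 e on C3. On the other path the alkyne carbons carry -0.08 e on C4 at the transition state of the substituted carbon at nitrogen path and -0.24 e on C3.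

Then come the two products: the reaction energy in electronic energy between the separate, relaxed molecules of the two sides at ωB97M-V/def2-TZVP//B3LYP-D3(BJ)/def2-SVP in the gas phase on the substituted carbon at carbon path, -63.4 kcal/mol, is lower than that on the substituted carbon at nitrogen path, -61.6 kcal/mol. The method used for the geometries has its own pair of barriers: the barrier in electronic energy above the separated molecules at B3LYP-D3(BJ)/def2-SVP in the gas phase on the substituted carbon at carbon path, 6.8 kcal/mol, and that on the substituted carbon at nitrogen path, 7.5 kcal/mol, are about the same.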